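Three bonds are at stake in `c1cc([C:9]#[C:5][CH2:1][B:2]2OCCO2)co1.FC(F)[CH:3]=[O:6]>>FC(F)[C@@H:3]([C:9](c1ccoc1)=[C:5]=[CH2:1])[O:6][B:2]1OCCO1`: C9-C3 and B2-O6 form, and C1-B2 breaks. As drawn, from left to right, this step is a propargylboration of an aldehyde, in which the far end of the triple bond takes the carbonyl carbon over a ring of six. Partner A is `[C:5](#[C:9]c1ccoc1)[CH2:1][B:2]1OCCO1`, which bears C1, B2, C5 and C9, and partner B is `[O:6]=[CH:3]C(F)F`, which bears C3 and O6.

The drawn structures fix the surroundings of these bonds. C9 carries the furan ring and is joined by the triple bond to C5. C1 is the methylene carbon between C5 and B2, and B2 belongs to a five-membered ring with two oxygens and two carbons. C3 is the aldehyde carbon and bears the difluoromethyl group. Three further bonds are rewritten in the drawing. C5-C1 rises to a double bond and O6-C3 drops to a single bond. C9-C5 goes from triple to double as drawn.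

Several matters stay open at this stage. Do the three bonds named at the outset change in unison, or does one run ahead of the others? Which partner gives electrons to the other? What does it cost to bend each partner into shape, and how high is the barrier?

At the saddle point the reacting atoms form a ring of six, and the optimised structure has C9-C3 at 2.21 Å and B2-O6 at 1.52 Å and C1-B2 at 1.76 Å at the transition state. The product end of the path has C9-C3 at 1.53 Å at the product end of the path and B2-O6 at 1.36 Å. Bond orders are Wiberg bond orders in the IAO basis and charges are IAO charges, at B3LYP-D3(BJ)/def2-SVP. Which bond has come furthest? B2-O6 stands at 65% of its change in bond order at the transition state. Of the remaining two, C9-C3 stands at 31% of its change in bond order, and C1-B2 stands at 33% of its change in bond order. On average the three forming and breaking bonds stand at 43% of their change in bond order, and the transition state is central. As for the sequence, along the path B2-O6 changes before C9-C3, and along the path C9-C3 and C1-B2 change together. Overall, the path runs in one stage. What does the motion across the saddle point consist of? The structure has a single imaginary frequency of 258i cm-1, and of the stretching of the three forming and breaking bonds in the imaginary mode, C9-C3 makes up 76%.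

On the direction of electron flow, the frontier orbitals offer one measure: the gap from the HOMO of partner A to the LUMO of partner B at B3LYP-D3(BJ)/def2-SVP, 4.0 eV, is smaller than the gap from the HOMO of partner B to the LUMO of partner A at B3LYP-D3(BJ)/def2-SVP, 7.7 eV. The charges of the two partners offer another: partner B has given up 0.04 e of charge at the transition state, and partner A has taken up 0.04 e of charge at the transition state.

The cost of reaching this shape comes next. Energies are given in electronic energy at ωB97M-V/def2-TZVP//B3LYP-D3(BJ)/def2-SVP in the gas phase and a barrier is counted from the separated molecules, unless something else is named. Separately, the electronic distortion energy of partner B at B3LYP-D3(BJ)/def2-SVP in the gas phase, 12.4 kcal/mol, is smaller than that of partner A, 43.1 kcal/mol. Against this cost stands an electronic interaction energy of -56.0 kcal/mol between the two distorted partners at the transition state at B3LYP-D3(BJ)/def2-SVP in the gas phase.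

How high, then, is the step? The calculation gives a barrier that comes to 5.4 kcal/mol above the separated molecules, in electronic energy at ωB97M-V/def2-TZVP//B3LYP-D3(BJ)/def2-SVP in the gas phase. The step ends with a reaction energy of -47.4 kcal/mol between the separate, relaxed molecules of the two sides, in electronic energy at ωB97M-V/def2-TZVP//B3LYP-D3(BJ)/def2-SVP in the gas phase.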